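Notes to self on this six-member series, starting from what is bonded to what. The cyclopentyl member serves as the template: `C1CCC([C@@H:9]([CH:4]=[CH2:5])[S:3][C:2]#[N:6])C1>>C1CCC(/[CH:9]=[CH:4]\[CH2:5][N:6]=[C:2]=[S:3])C1`. In the reactant, C9 carries S3, the vinyl carbon C4, one hydrogen and the group that varies. S3 is bonded on to the cyano carbon C2, and C2 ends in N6. C4 is doubly bonded to C5, a methylene end. So the group that changes stands directly on a reacting atom.

All six share the same drawn change: N6-C5 forms, S3-C9 breaks, and the reacting atoms form a ring of six atoms at the transition state. As drawn, C9-C4 rises to a double bond, C4-C5 drops to a single bond and C2-S3 rises to a double bond. N6-C2 is triple in the reactant and double in the product. In the drawn product, the group on C9 and C5 lie on the same side of the new double bond.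

The other reactants: the 4-(methoxycarbonyl)phenyl member is `[CH2:5]=[CH:4][C@H:9]([S:3][C:2]#[N:6])c1ccc(C(=O)OC)cc1`, the tert-butyl member `[CH2:5]=[CH:4][C@@H:9]([S:3][C:2]#[N:6])C(C)(C)C`, the methyl member `[CH2:5]=[CH:4][C@H:9](C)[S:3][C:2]#[N:6]`, the 4-methoxyphenyl member `[CH2:5]=[CH:4][C@H:9]([S:3][C:2]#[N:6])c1ccc(OC)cc1` and the dimethoxymethyl member `[CH2:5]=[CH:4][C@@H:9]([S:3][C:2]#[N:6])C(OC)OC`. By eye they fall into three groups. Two members put a benzene ring straight on C9, with an ester at the far ring position in one and a methoxy group there in the other. Three carry carbon and hydrogen only: the attached carbon bears no further carbon in methyl, two in cyclopentyl and three in tert-butyl. In the dimethoxymethyl member, the carbon on C9 bears two oxygens.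

From the structures alone, what should the barriers do? The forecaster reasoned that C9 would carry positive charge at the transition state because the sulfur bond would break ahead of the new nitrogen bond. It reasoned that a group feeding that charge or conjugating with the new double bond would lower the barrier. The forecaster also reasoned that size on C9 would cost energy because the group would have to sit pseudo-axial to give the drawn product. The 4-methoxyphenyl member should come lowest because its methoxy group would feed electron density through the ring to C9. The 4-(methoxycarbonyl)phenyl member should come second because its ring would still conjugate while its ester would withdraw. Among the saturated groups, methyl should be the easiest because it would be small and mildly donating. Cyclopentyl should sit just above methyl because its size would outweigh its slightly stronger donation. Dimethoxymethyl should come next because its two oxygens would work against the charge and its size would add a cost. The tert-butyl member should top the list because it would have no conjugation and the largest penalty for size.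

Now the calculation. For the energies, what follows is electronic energy at ωB97M-V/def2-TZVP on geometries from B3LYP-D3(BJ)/def2-SVP in the gas phase wherever nothing else is named, with each barrier counted from the reactant at its lowest located minimum. On the barriers, the blind forecast that the barriers would rise in the order the 4-methoxyphenyl member, the 4-(methoxycarbonyl)phenyl member, the methyl member, the cyclopentyl member, the dimethoxymethyl member and the tert-butyl member holds as far as the calculation tells them apart: in rising order of the barrier in electronic energy above the reactant at its lowest located minimum at ωB97M-V/def2-TZVP//B3LYP-D3(BJ)/def2-SVP in the gas phase: the 4-(methoxycarbonyl)phenyl member, 25.7 kcal/mol, and the 4-methoxyphenyl member, 26.0 kcal/mol, and the dimethoxymethyl member, 26.4 kcal/mol, and the methyl member, 26.5 kcal/mol, and the cyclopentyl member, 26.6 kcal/mol, about the same; the tert-butyl member, 28.7 kcal/mol. Across the six, the computed spread is a range of 3.0 kcal/mol between the lowest and the highest value of the barrier in electronic energy above the reactant at its lowest located minimum at ωB97M-V/def2-TZVP//B3LYP-D3(BJ)/def2-SVP in the gas phase in the series. On the geometry-level energies the counterpart is a range of 4.1 kcal/mol between the lowest and the highest value of the barrier in electronic energy above the reactant at its lowest located minimum at B3LYP-D3(BJ)/def2-SVP in the gas phase in the series.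

What about the reaction energy from member to member? In rising order of the reaction energy in electronic energy between the separate, relaxed molecules of the two sides at ωB97M-V/def2-TZVP//B3LYP-D3(BJ)/def2-SVP in the gas phase: the 4-(methoxycarbonyl)phenyl member, -6.6 kcal/mol; the 4-methoxyphenyl member, -5.2 kcal/mol; the cyclopentyl member, -3.2 kcal/mol, and the dimethoxymethyl member, -3.2 kcal/mol, and the methyl member, -3.2 kcal/mol, about the same; the tert-butyl member, -1.6 kcal/mol.

Now the forming bond at the saddle point. In the optimised structures, in rising order of the length of N6-C5 at the transition state: the dimethoxymethyl member, 2.16 Å, and the tert-butyl member, 2.16 Å, and the cyclopentyl member, 2.17 Å, and the methyl member, 2.17 Å, about the same; the 4-(methoxycarbonyl)phenyl member, 2.25 Å, and the 4-methoxyphenyl member, 2.26 Å, about the same. For the breaking bond, the two benzene-ring members show S3-C9 at 2.68 Å at the transition state of the 4-(methoxycarbonyl)phenyl member and S3-C9 at 2.79 Å at the transition state of the 4-methoxyphenyl member. The three carbon-and-hydrogen members have S3-C9 at 2.66 Å at the transition state of the methyl member, S3-C9 at 2.68 Å at the transition state of the cyclopentyl member and S3-C9 at 2.70 Å at the transition state of the tert-butyl member. The remaining member has S3-C9 at 2.60 Å at the transition state of the dimethoxymethyl member.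

How far has each bond come at that point? Bond orders are Wiberg bond orders in the IAO basis and charges are IAO charges, at B3LYP-D3(BJ)/def2-SVP. N6-C5 has made 24% of its change in bond order at the transition state of the 4-methoxyphenyl member, while S3-C9 has made 74% of its change in bond order. N6-C5 has made 25% of its change in bond order at the transition state of the 4-(methoxycarbonyl)phenyl member, while S3-C9 has made 70% of its change in bond order. N6-C5 has made 30% of its change in bond order at the transition state of the dimethoxymethyl member, while S3-C9 has made 66% of its change in bond order. N6-C5 has made 30% of its change in bond order at the transition state of the tert-butyl member, while S3-C9 has made 70% of its change in bond order. As for where the saddle point sits on the path, the transition state is central in all six members.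

And the charge on C9 at the reactant end? In rising order of the charge on C9 at the reactant end of the path: the dimethoxymethyl member, -0.18 e; the 4-(methoxycarbonyl)phenyl member, -0.15 e, and the tert-butyl member, -0.15 e, and the 4-methoxyphenyl member, -0.14 e, and the cyclopentyl member, -0.14 e, and the methyl member, -0.14 e, about the same. Across the series the barrier in electronic energy above the reactant at its lowest located minimum at ωB97M-V/def2-TZVP//B3LYP-D3(BJ)/def2-SVP in the gas phase shows no usable straight-line relation with the charge on C9 at the reactant end of the path.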